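Start with me at the reactant end of the path, where every bond is still as drawn on the left of this scheme: `C[N:2]=[N+:4]=[N-:1].C[C:8]#[C:9]c1ncco1>>C[n:2]1[n:4][n:1][c:9](-c2ncco2)[c:8]1C`. The step drawn here, read from left to right, is a 1,3-dipolar cycloaddition of an azide to an alkyne.

Take the left side one molecule at a time. The first is `C[N:2]=[N+:4]=[N-:1]`: a methyl group on N2, then a chain of three nitrogens, N2, N4 and N1, with the formal positive charge on N4 and the formal negative charge on N1. The second is `C[C:8]#[C:9]c1ncco1`: a carbon-carbon triple bond between C8 and C9, with a methyl group on C8 and a five-membered ring on C9. That ring holds one oxygen, one nitrogen and three carbons, and it comes through to the right side as drawn. Now read the right side, `C[c:8]1[c:9](-c2ncco2)[n:1][n:4][n:2]1C`. You see a new five-membered ring. Its members are N2, N4, N1, C9 and C8. The two methyl groups stay on N2 and C8, and the other ring stays on C9.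

Two bonds must form to close it: N2-C8 and N1-C9. Those are the two to follow along the path. For the bonds, the bond orders are of Wiberg's kind, in the IAO basis. For the numbers on the way, read every energy as electronic energy at B3LYP-D3(BJ)/def2-SVP in the gas phase unless the sentence names something else, and every barrier as measured from the complex of the two partners.

Keep your eye on the pairs N2 with C8 and N1 with C9. Once 1% of the stretch of the path in which the bonds change lies behind, the electronic energy at B3LYP-D3(BJ)/def2-SVP in the gas phase has come to 15.8 kcal/mol above the complex of the two partners; N2-C8 measures 2.48 Å (bond order 0.07), N1-C9 measures 2.58 Å (0.06).

Where does the transition state lie on this stretch? 30% of the stretch of the path in which the bonds change lies before the transition state. How high is that saddle point? Its height comes out as a barrier of 21.7 kcal/mol at B3LYP-D3(BJ)/def2-SVP in the gas phase, in electronic energy, above the complex of the two partners. Beside it stands a barrier of 24.7 kcal/mol at ωB97M-V/def2-TZVP//B3LYP-D3(BJ)/def2-SVP in the gas phase, in electronic energy, above the complex of the two partners.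

How far have the bond changes come at that saddle point? Judged by how far the bond changes have come at the transition state, 21% on average (under 40% early, over 60% late), the transition state is early; the per cent of the stretch says where it lies on the way, which is another measure. Which of N2-C8 and N1-C9 has come further there? At the transition state, N2-C8 and N1-C9 are about equally far along. And along the way, does one of these two bonds move first, or do they move as a pair? Along the path N1-C9 and N2-C8 change together. The path has a single stage.

Now turn again to N2-C8 and N1-C9 on the far side of the saddle point. Once 51% of the stretch of the path in which the bonds change lies behind, the electronic energy at B3LYP-D3(BJ)/def2-SVP in the gas phase has come to 14.6 kcal/mol above the complex of the two partners; N2-C8 measures 1.97 Å (bond order 0.55), N1-C9 measures 1.97 Å (0.58).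

Mind you, the point at 51% of that stretch is not the path's end: its energy stands 85.5 kcal/mol above the minimum at the product end of the path. The calculation finds a -70.9 kcal/mol reaction energy at B3LYP-D3(BJ)/def2-SVP in the gas phase, in electronic energy, between the minima at the two ends of the path.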